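`N#CC[N:6]=[N+:4]=[N-:3].C[C:2](C)=[CH:7]C=O`

Let us start with the bonds. N6-C7 forms and N3-C2 forms, and those are the only two new links we have to draw. On the board we have the azide `N#CC[N:6]=[N+:4]=[N-:3]`, whose three nitrogens run N6, N4, N3, with the cyanomethyl group on N6. Next to it stands the enal `C[C:2](C)=[CH:7]C=O`, where C2 carries two methyl groups and C7 carries the aldehyde group. The product is `C[C:2]1(C)[N:3]=[N:4][N:6](CC#N)[C@@H:7]1C=O`. As drawn, C7-C2 drops to a single bond, and so does N4-N6. The ring of the product has five members as drawn: C2, N3, N4, N6 and C7. The whole change, with labels, is `N#CC[N:6]=[N+:4]=[N-:3].C[C:2](C)=[CH:7]C=O>>C[C:2]1(C)[N:3]=[N:4][N:6](CC#N)[C@@H:7]1C=O`.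

The reacting atoms form a ring of five atoms at the saddle point, and in that structure the aldehyde carbonyl group is s-trans to the reacting C7-C2 double bond.

Now we write our questions in the corner of the board. How high is the climb? Where on the path does the transition state lie? How long are the two new bonds there, and what bond orders do they have? Does the path run through in a single sweep, or does it pause somewhere?

Two conventions have to go up so that we all read the numbers the same way. On bonding, charges are IAO charges and bond orders are Wiberg bond orders in the IAO basis. On energies, unless something else is named, an energy here is an electronic energy at B3LYP-D3(BJ)/def2-SVP in the gas phase, and a barrier is counted from the complex of the two partners.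

We walk the path from the reactant end. What we look at is the pair of gaps between the ends of the azide and the two alkene carbons. In the calculation, 3% into the stretch of the path in which the bonds change, the electronic energy at B3LYP-D3(BJ)/def2-SVP in the gas phase stands at 13.7 kcal/mol above the complex of the two partners; N6-C7 is 2.52 Å long (bond order 0.05), N3-C2 is 2.51 Å long (0.07).

Next we move along to the top of the profile and keep our eyes on the same two gaps. As for its place, the transition state lies at 42% of the stretch of the path in which the bonds change. At that spot, 42% into the stretch of the path in which the bonds change, the electronic energy at B3LYP-D3(BJ)/def2-SVP in the gas phase stands at 23.9 kcal/mol above the complex of the two partners; N6-C7 is 2.15 Å long (bond order 0.31), N3-C2 is 2.10 Å long (0.38). On the question of position, judged by how far the bond changes have come, the transition state is early.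

Each new bond also has a mark of its own on the path. For the bond at the aldehyde-bearing carbon, N6-C7 reaches half of its change at 56% of the stretch of the path in which the bonds change. For the bond at the dimethyl-bearing carbon, N3-C2 reaches half of its change at 50% of that stretch.

What about the sweep or the pause? Here the path runs in one stage.

That leaves the height of the climb, which we write in the middle of the board. The path itself has a barrier of 23.9 kcal/mol in electronic energy above the complex of the two partners at B3LYP-D3(BJ)/def2-SVP in the gas phase. A second energy evaluation on the same geometries comes to a barrier of 26.6 kcal/mol in electronic energy above the complex of the two partners at ωB97M-V/def2-TZVP//B3LYP-D3(BJ)/def2-SVP in the gas phase.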